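Which bonds have to be made and broken in `Fc1cccc([C@@H:1]([C:7]#[CH:8])[O:4][CH:6]=[CH2:5])c1>>Fc1cccc([CH:1]=[C:7]=[CH:8][CH2:5][CH:6]=[O:4])c1`? As drawn, from left to right, this step is a propargyl Claisen-type [3,3]-sigmatropic rearrangement to an allene. You make one bond, C5-C8, and you break one, O4-C1. What are you looking at on the left? You have an ether. Its oxygen, O4, links C1 to C6. C6 bears one hydrogen and is double-bonded to C5, a methylene end. C1 is a stereocentre: it bears one hydrogen, a phenyl ring with fluorine meta to C1, the oxygen O4, and C7. C7 is triple-bonded to C8, which bears one hydrogen.

Where are the two ends of the bond you have to make? Follow the chain C5, C6, O4, C1, C7, C8: you count six atoms, with C5 and C8 at its two ends and O4-C1 in its middle. At the saddle point these reacting atoms form a ring of six atoms.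

What else has to change? Four bonds keep both their atoms and change their order. C6-O4 rises to a double bond, C5-C6 drops to a single bond, C1-C7 rises to a double bond, and C7-C8 drops to a double bond. And the fluorinated ring? It stays on C1, with its fluorine still meta.

What do you hold on the right? The new carbon-oxygen double bond makes C6 an aldehyde carbon, bearing its hydrogen and C5. C5 is now a methylene link to C8. C1, C7 and C8 form the allene, with C1 bearing hydrogen and the ring, and C8 bearing hydrogen and C5.

Barriers from the reactant at its lowest located minimum, in electronic energy, in the gas phase, on geometries optimised at B3LYP-D3(BJ)/def2-SVP. From B3LYP-D3(BJ)/def2-SVP to ωB97M-V/def2-TZVP this step's barrier goes from 24.0 kcal/mol to 30.4 kcal/mol: by +6.4 kcal/mol. Of its class 112 steps are computed alike: for them that move has a median of +4.7 kcal/mol, and eight of ten lie between +4.0 kcal/mol and +6.5 kcal/mol: this step lies inside that span. Add the class's median to a barrier at B3LYP-D3(BJ)/def2-SVP: in eight of ten or more of these steps the sum lay within 1.8 kcal/mol of the barrier at ωB97M-V/def2-TZVP; on a next step of the class allow for as much. Tried on this step: 28.7 kcal/mol expected, 30.4 kcal/mol found at ωB97M-V/def2-TZVP: off by 1.7 kcal/mol, inside the allowance.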